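How high is the barrier between the two structures in front of you? Here they are, with the reacting atoms numbered: `C[C:10]#[N+:7][CH-:4]/[C:6](C)=[C:1](/C1CCC1)[CH3:8]>>C/[CH:10]=[N:7]/[CH:4]=[C:6](/C)[C:1](C1CCC1)=[CH2:8]`. The step drawn here, read from left to right, is a [1,6] shift of hydrogen from a methyl group, cis to the dipole on the far carbon of the vinyl group, to the nitrile carbon of a C-vinyl nitrile ylide, giving a 2-azatriene.

Now read the drawing atom by atom. H8 sits on C8, a methyl carbon attached to C1. C1 also bears the cyclobutyl group and is doubly bonded to C6, which carries a methyl group of its own and is joined to C4. C4 is bonded to N7, and N7 to C10, the nitrile carbon, which holds the remaining methyl group. Which bonds have to change? H8-C10 forms and H8-C8 breaks. Along the chain, C8-C1 rises to a double bond, C1-C6 drops to a single bond, C6-C4 rises to a double bond, and N7-C10 drops from a triple to a double bond.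

To talk about these changes you need a convention: the bond orders are of Wiberg's kind, in the IAO basis and the charges are IAO charges, at B3LYP-D3(BJ)/def2-SVP. So what do you want to know? How far has each bond travelled at the saddle point, where does that point lie between reactant and product, and what happens to the charge on the moving hydrogen?

Begin with the bond that has to go: the reactant has H8-C8 measuring 1.11 Å at the reactant end of the path. At the saddle point, which has a single imaginary frequency of 1017i cm-1, you find 1.44 Å for H8-C10 and 1.29 Å for H8-C8 at the transition state. Now turn from lengths to bond orders, where the optimised structure shows H8-C10 with a bond order of 0.38 and H8-C8 with a bond order of 0.55. How far along is that? H8-C10 stands at 41% of its change in bond order, and H8-C8 stands at 42% of its change in bond order. H8-C8 and H8-C10 are about equally far along at the transition state. The calculation also has a synchronicity of 0.99 at the transition state.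

And the chain? There you read C8-C1 with a bond order of 1.24 at the transition state, C6-C4 with a bond order of 1.30 and C1-C6 with a bond order of 1.47. Beside them stands N7-C4 with a bond order of 1.40.

Where on the path are you? The saddle point is central, and the path runs in one stage.

What about the travelling atom's charge? The computed structures have H8 with a charge of 0.13 e at the reactant end of the path and H8 with a charge of 0.12 e at the transition state.

Now back to your opening question. The level is ωB97M-V/def2-TZVP//B3LYP-D3(BJ)/def2-SVP in the gas phase, the energies are given in electronic energy and a barrier is counted from the minimum at the reactant end of the path, unless something else is named. The calculation gives a barrier of 13.4 kcal/mol at ωB97M-V/def2-TZVP//B3LYP-D3(BJ)/def2-SVP in the gas phase, in electronic energy, above the minimum at the reactant end of the path. What happens with a continuum of solvent around the molecule? At B3LYP-D3(BJ)/def2-SVP, in electronic energy, the SMD (solvation model based on density) continuum model of acetonitrile in place of the gas phase raises the barrier, counted from the reactant at its lowest located minimum, by 1.7 kcal/mol.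

And where does the step end? The path closes with a -27.5 kcal/mol reaction energy at ωB97M-V/def2-TZVP//B3LYP-D3(BJ)/def2-SVP in the gas phase, in electronic energy, between the minima at the two ends of the path.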